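`CCN1CCC2(CC1)C[C:7](=[O:3])c1ccc3ccccc3c1O2.[FeH2:1]<-1<-2(<-[NH:6](CC[P:8]2(C)C)CC[P:4]1(C)C)<-[C-]#[O+]`

Start with what stays put: H1a stays on Fe1, P4 and P8 stay on Fe1, and on the organic partner the ethyl group on the piperidine nitrogen, the spiro carbon and the fused aromatic rings pass through untouched.

`CCN1CCC2(CC1)C[C:7](=[O:3])c1ccc3ccccc3c1O2.[FeH2:1]<-1<-2(<-[NH:6](CC[P:8]2(C)C)CC[P:4]1(C)C)<-[C-]#[O+]>>CCN1CCC2(CC1)C[C@H:7]([O-:3])c1ccc3ccccc3c1O2.[FeH+:1]<-1<-2(<-[P:4](C)(C)CC[NH:6]1CC[P:8]2(C)C)<-[C-]#[O+]`

The drawing shows a hydride transfer from iron to a carbonyl carbon, which gives an ion pair. As the drawing has it, C7-H1b forms, and Fe1-H1b breaks. Both energies and geometries are those of the neural network potential OrbMol v2. The ligands of Fe1 at the start include carbon monoxide and an amine pincer with two dimethylphosphino arms, and Fe1 also carries the hydrides H1a and H1b. The carbonyl carbon C7 sits in the oxygen ring fused to the aromatic part, and N6 carries H6 and is bonded to Fe1. At the start the two drawn molecules form one complex. All three points were computed with paired spins, as a singlet.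

The forecaster had the drawing, the kind of step, the method and a note on the starting form, and no number. It read H1b as strongly hydridic, pushed by H1a opposite it on iron, with the electron-rich methyl-bearing phosphine arms adding to that push and leaving the approach open, and it judged that carbon monoxide pulled away some density without stopping the transfer. No vacant site seemed needed, as the ketone attacked from the outer sphere. H6 was its key contact: a hydrogen bond to O3 held the ketone in place and eased the growing alkoxide, which it took as vital in the gas phase, where charges separate along the step and the pair would otherwise sit badly uphill. It saw the ketone as a mild electrophile, with C7 conjugated to the fused aromatic ring and its electron-giving ring oxygen, so some conjugation was lost on the way to the saddle, while the neighbouring methylene and spiro centre crowded little; that pointed to a modest barrier, above a simple aliphatic aldehyde's yet still low. For the product it pictured a cationic iron centre with the site opposite H1a empty or weakly filled, held to the alkoxide by electrostatics and a strong contact from H6. It counted the lost carbon-oxygen pi bond as repaid by the new bond from C7 to H1b, and it put the pair slightly uphill. From a mildly endothermic step it pictured a somewhat late saddle, with H1b still stretched between metal and carbon.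

Now the calculation, with the moving hydrogen first. C7-H1b is 1.61 Å at the saddle point, and Fe1-H1b measures 1.66 Å at the saddle point. How did the forecast do on those lengths? For C7-H1b at the saddle the guess stood at 1.58 Å, 0.03 Å too short, and for Fe1-H1b at the saddle point the guess stood at 1.72 Å, 0.06 Å too long. Then the oxygen side. O3···H6 comes to 2.01 Å at the transition state, and N6-H6 is 1.03 Å at the saddle point. At the saddle point O3-C7 comes to 1.25 Å. Then the atoms held on iron. Fe1-N6 reads 2.07 Å in the transition structure, and Fe1-H1a is 1.54 Å at the saddle. Fe1-P8 comes to 2.19 Å in the transition structure, and at the transition state Fe1-P4 measures 2.18 Å. Bond lengths at the start and the end are left out, as too few were checked.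

Energies next. OrbMol v2 aims to copy ωB97M-V/def2-TZVPD, and a small network taught at this level on like steps corrected its electronic energies. Zero-point energy is missing from the electronic energies, and a hydrogen moves in this step. The measure is gas-phase electronic energy, from the starting minimum. The step takes a climb of 13.2 kcal/mol to the saddle point. The start is one located arrangement of the partners, in one conformer, which need not be the lowest. The guess for the barrier, 9.0 kcal/mol, was 4.2 kcal/mol too low. The second minimum sits 10.2 kcal/mol above the first, and the guess for the end minus the start, 3.0 kcal/mol, ended up 7.2 kcal/mol too low. That leaves 3.0 kcal/mol for the reverse step.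

One last look at the atoms around O3 and H1b. At the end H6 is still on N6 and holds O3, and the two ions lie together as a pair. At the end H1b still bridges to Fe1, although the drawing gives no bond. The earlier and later steps of the cycle were left out.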